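Nitro member: `C[N+:3](=[CH2:8])[N-:2]C(=O)C(F)(F)F.C/[CH:4]=[CH:6]\[N+](=O)[O-]>>C[N:3]1[CH2:8][C@@H:4](C)[C@@H:6]([N+](=O)[O-])[N:2]1C(=O)C(F)(F)F`

Formyl member: `C[N+:3](=[CH2:8])[N-:2]C(=O)C(F)(F)F.C/[CH:4]=[CH:6]\C=O>>C[N:3]1[CH2:8][C@@H:4](C)[C@@H:6](C=O)[N:2]1C(=O)C(F)(F)F`

The two reactions shown share their class: either one, taken from left to right as drawn, is a 1,3-dipolar cycloaddition of an azomethine imine to an alkene.

One group is swapped between the two: C6 carries a nitro group in the nitro member and a formyl group in the formyl member. On the left-hand side of both stands the azomethine imine, an open chain in which N3 holds a methyl group and a positive formal charge and is double-bonded to the methylene carbon C8, while N2, bonded to N3, holds a negative formal charge and the trifluoroacetyl group. Beside it stands the alkene, with C4 double-bonded to C6 and a methyl group on C4. The right-hand side of each member is one molecule, a five-membered ring running N2, N3, C8, C4, C6 and back to N2, with the formal charges on N2 and N3 gone. The ring has two bonds that the left-hand side lacks: C8-C4 forms, and N2-C6 forms. The two double bonds are gone: C8-N3 drops to a single bond, and C4-C6 drops to a single bond. On the left-hand side the swapped group sits directly on C6, an atom of the double bond. On the right-hand side it sits directly on C6 as well, now a ring carbon holding the new N2-C6 bond.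

The four numbers rest on the structures optimised at B3LYP-D3(BJ)/def2-SVP, on which the harmonic frequencies are computed at the same level; the four reaction energies are computed at B3LYP-D3(BJ)/def2-SVP for the gas phase; a difference of 1.0 kcal/mol or less is too close to call; above that, the lower reaction energy is the more negative or less positive one; a reaction energy is, for both members, the difference between the separate, relaxed molecules of the two sides, left-hand side subtracted from right-hand side; the conditions behind a free energy are an ideal gas at 1 atm for each molecule, and 298.15 K; both reactions join two molecules into one; the entropy lost with the free motion of two molecules enters only the free energy, with a plus sign.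

In electronic energy the reaction energy of the nitro member is -45.2 kcal/mol and that of the formyl member -39.6 kcal/mol; the two differ by 5.6 kcal/mol, with the nitro member the lower.

In free energy, -24.5 kcal/mol is computed as the reaction energy of the nitro member, -20.1 kcal/mol as that of the formyl member: a difference of 4.4 kcal/mol, and the nitro member lies lower.

Run the formyl member's reaction forwards and the nitro member's backwards, on paper: the energy of that exchange is the formyl member's reaction energy less the nitro member's.

From electronic energy to free energy, +20.7 kcal/mol is the shift of the nitro member's reaction energy and +19.5 kcal/mol that of the formyl member's; the difference was +5.6 kcal/mol and becomes +4.4 kcal/mol: a change of 1.2 kcal/mol.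

In this class, where 288 pairs of 303 reactions are counted, the median shift of a reaction energy is 18.9 kcal/mol in size, the median change of a difference 0.5 kcal/mol; eight in ten differences change by 0.9 kcal/mol or less; a lower member is named in electronic energy in 200 pairs; in free energy that member stays lower in 175, gives way in none, and the call is too close in 25; this pair is one of the pairs counted for the class.

In the case of one more pair from this class, the difference in electronic energy is kept as the estimate in free energy, with 0.9 kcal/mol either way covering eight cases out of ten; the lower member stays the lower in 175 of 200 pairs that can be ranked; a difference changes by 0.5 kcal/mol in the median, a reaction energy on its own shifts by 18.9 kcal/mol: at least twice as much; the counts compare one setting with the other and give no verdict on the harmonic treatment.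

This pair: a change of 1.2 kcal/mol in the difference, outside the 0.9 kcal/mol that covers eight pairs in ten; the ranking is the same both times: the nitro member lies lower in electronic energy and in free energy.

How often such an estimate holds was counted on some computed cases of the class; for further cases it may hold less often.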